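In `C[C:4]1=[C:1](CC#N)[CH2:9][C:3](=[O:5])[CH2:8]1` the ketone carbon C3, doubly bonded to O5, stands between two methylene groups, C9 and C8, while a cyanomethyl group sits on C1 and a methyl group on C4. The step as drawn is `C[C:4]1=[C:1](CC#N)[CH2:9][C:3](=[O:5])[CH2:8]1>>C[C:4]([C:1](CC#N)=[CH2:9])=[CH2:8].[C-:3]#[O+:5]`, and its right side has two molecules, `C=C(C)C(=C)CC#N` and `[C-]#[O+]`.

As drawn, from left to right, this step is a cheletropic loss of carbon monoxide from a cyclic ketone to a diene.

What is the molecule on the left? It is a single ring of five carbon atoms with a ketone group and one carbon-carbon double bond. That double bond is C1-C4, across the ring from C3.

Which bonds are gone on the right? C9-C3 and C8-C3 both break, and C3 leaves the ring with O5 still attached. No pair of atoms that is unbonded on the left is bonded on the right. The two broken bonds are alike as drawn, each a single bond from C3 to a methylene carbon; they differ at the far end, where C9 is attached to the carbon with the cyanomethyl group and C8 to the carbon with the methyl group.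

What becomes of the remaining four ring carbons? C9-C1 rises to a double bond, C4-C8 rises to a double bond, and C1-C4 drops to a single bond. They form an open chain, with C9 and C8 as its methylene ends and C1 and C4 as its inner carbons.

What is the small molecule? It is carbon monoxide, with C3-O5 drawn as a triple bond, a formal negative charge on C3 and a formal positive charge on O5.

Both reaction energies are differences between the separate, relaxed molecules of the two sides, product side less reactant side; the class is one in which one molecule becomes two; geometries, harmonic frequencies and energies are all computed at B3LYP-D3(BJ)/def2-SVP in the gas phase; each species counts as an ideal gas at 1 atm, 298.15 K. In electronic energy the reaction energy is 30.8 kcal/mol, in free energy 17.2 kcal/mol: this step's correction comes to -13.6 kcal/mol. By itself the entropy term is -11.3 kcal/mol: each of the two products has translation and rotation of its own, where the one reactant had a single share; the remaining -2.3 kcal/mol of the correction comes from zero-point energy and thermal enthalpy. Across all classes, over 8,144 computed steps in which one molecule becomes two (none larger than 24 non-hydrogen atoms), the median correction is -15.1 kcal/mol, four in five from -17.1 kcal/mol to -13.3 kcal/mol; for a step whose class is not counted, that gives: electronic reaction energy less 15.1 kcal/mol, margin 2.0 kcal/mol. That margin comes from the steps counted, most of which lose a small molecule, and does not hold for every class: many steps that split a molecule take off about 18 kcal/mol. Narrowed to this class (454 counted steps) the median correction is -14.8 kcal/mol and four in five fall between -15.3 kcal/mol and -14.1 kcal/mol; the step told here stands over that range. Knowing the class sharpens the estimate: take 14.8 kcal/mol off the electronic reaction energy of a further step to reach the one in free energy, margin 0.7 kcal/mol, as far as that range reaches from the median; the margins told here describe the correction's spread, not the reaction energy's accuracy. On this step the coarser rule gives 15.7 kcal/mol against 17.2 kcal/mol computed: 1.5 kcal/mol apart, inside the coarser rule's margin of 2.0 kcal/mol. By the class's rule the estimate is 30.8 kcal/mol less 14.8 kcal/mol, or 16.0 kcal/mol: a gap of 1.2 kcal/mol to the computed 17.2 kcal/mol, outside that rule's margin of 0.7 kcal/mol; on this step the class's rule is the closer of the two. This step's electronic reaction energy is better taken from ωB97M-V/def2-TZVP, which on the same geometries gives +25.2 kcal/mol.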